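`COC(=O)[C:2]1=[C:7](c2ccco2)[CH2:1][N:8]=[N:9][CH2:3]1`

The bonds to watch are C1-N8 and C3-N9, in this reaction: `COC(=O)[C:2]1=[C:7](c2ccco2)[CH2:1][N:8]=[N:9][CH2:3]1>>COC(=O)[C:2]([C:7](c1ccco1)=[CH2:1])=[CH2:3].[N:8]#[N:9]`. Start on the left and walk round the ring: C2, C7, C1, N8, N9, C3, and back to C2, a ring of six atoms. What closes it? On one side stands a carbon-carbon stretch, and on the other the two nitrogens, N8 and N9, each tied to a methylene carbon by a single bond. C1 stands between C7 and N8, and C3 stands between C2 and N9. Both of those carbon-nitrogen bonds break in this step, and no bond forms between atoms that stood apart.

What becomes of the nitrogens? They share a double bond in the ring. On the right they stand alone as dinitrogen, `[N:8]#[N:9]`, and N8-N9 rises to a triple bond. And the carbons? Four of them remain in a row, C3, C2, C7, C1, as the diene `[CH2:3]=[C:2]([C:7](=[CH2:1])c1ccco1)C(=O)OC`. The ring's double bond lies between C2 and C7, and C7-C2 drops to a single bond. At the two ends, C1-C7 rises to a double bond and C2-C3 rises to a double bond. The ester group stands on C2 and the furan ring on C7, the two inner carbons of the row. One ring goes in, and two molecules come out.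

Each number in a solvent rests on single points at the gas-phase geometries, in electronic energy at B3LYP-D3(BJ)/def2-SVP, and is set against the gas phase; the barrier is counted from the minimum at the reactant end of the path; up to 0.5 kcal/mol counts as about the same. The calculation finds a barrier of 10.5 kcal/mol in the gas phase for this step. With the conductor-like model, acetonitrile raises the barrier by 1.9 kcal/mol; toluene raises it by 1.1 kcal/mol. The ring as drawn holds its two nitrogens side by side, with C1 on N8 and C3 on N9. With SMD, acetonitrile raises the barrier by 2.8 kcal/mol; toluene raises it by 1.6 kcal/mol. The two continuum models part most for acetonitrile: SMD gives a barrier 0.9 kcal/mol higher than the conductor-like model. The furan ring on C7 and the ester group on C2 are drawn unchanged on both sides of the arrow. By charge is meant the IAO charge. The labelled atoms are the methylene carbons C1 and C3, the ring carbons C2 and C7, and the nitrogens N8 and N9: C1-N8 and C3-N9 break, C1-C7 and C2-C3 rise to double bonds, C7-C2 drops to a single bond, and N8-N9 rises to a triple bond. The labelled atoms bear about as much charge, whatever its sign, at the transition state as at the reactant end of the path. Take 100 steps computed alike whose labelled atoms bear about as much charge, signs aside, at the transition state: acetonitrile in the conductor-like model lowers the barrier in 51 of them, leaves it about the same in 33 and raises it in 16; this step is among the 16 with the higher barrier; in SMD acetonitrile raises this step's barrier.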